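`CO[C@H:5]([CH:9]=[CH2:3])[O:8][C:1](N(C)C)=[CH2:7]`

The ring in which the bonds change has six atoms, C7, C1, O8, C5, C9 and C3 in turn, and at the transition state it has the shape of a boat. The reactant, `CO[C@H:5]([CH:9]=[CH2:3])[O:8][C:1](N(C)C)=[CH2:7]`, is an open chain. Its stereogenic carbon, C5, carries one hydrogen, a methoxy group, the chain oxygen O8 and the alkene carbon C9. C9 bears one hydrogen and is joined by a double bond to C3, a methylene end. On the far side of O8 stands C1, which carries a dimethylamino group and is joined by a double bond to C7, the other methylene end. Of the six ring atoms, then, C5 and C1 are the two that bear a group other than hydrogen, and these two stand on either side of O8.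

In the reaction as drawn, the new carbon-carbon bond C7-C3 forms between the two methylene ends, and O8-C5 breaks. C1-O8 rises to a double bond, and so does C5-C9. C7-C1 drops to a single bond, and so does C9-C3.

The product, `CO/[CH:5]=[CH:9]\[CH2:3][CH2:7][C:1](N(C)C)=[O:8]`, is again an open chain, with the five carbons C5, C9, C3, C7 and C1 in a row. C1 stands at one end of that row. It keeps its dimethylamino group and now holds O8 as a carbonyl oxygen, which makes it the carbon of a dimethylamide group. C3 and C7 are two adjacent methylene groups in the middle of the chain. C5 stands at the other end and keeps its methoxy group and its hydrogen. It is now an alkene carbon, and the stereocentre of the reactant is gone. The methoxy group and the chain that carries the dimethylamide group stand on the same side of the C5-C9 double bond as drawn.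

For this reaction's class there is a card, counted over 34 reactions that we computed ourselves; as drawn, each is a Claisen-type [3,3]-sigmatropic rearrangement of an allyl vinyl or allyl aryl ether, sulfide or amine, and each has a path that joins its two ends; all of them are computed here along the path that passes through a boat-shaped saddle point and forms the new stereogenic double bond in the (Z) form, start from a 2,4-disubstituted allyl vinyl ether, and have 8 to 11 non-hydrogen atoms in all. At ωB97M-V/def2-TZVP//B3LYP-D3(BJ)/def2-SVP in the gas phase, all energies are electronic; a barrier counts from the minimum at the reactant end of the path. On the card the middle eight tenths of the barriers run from 21.1 kcal/mol to 32.2 kcal/mol, around a median of 27.3 kcal/mol. As an estimate for a member left out, the median of the others has a mean absolute error of 4.4 kcal/mol; for 15% of the members it lies within two kcal/mol. For this reaction the estimate, the median of the other members, is 27.4 kcal/mol. The barrier from the calculation itself is 23.6 kcal/mol. This barrier lies inside the span in which eight of ten of the card's barriers lie. The estimate is 3.8 kcal/mol too high; this miss is smaller than the card's mean error, 4.4 kcal/mol. At the saddle point, C7-C3 measures 2.42 Å to 2.67 Å in eight of ten of the card's reactions, 2.54 Å by the card's estimate and 2.60 Å in the calculation; O8-C5 measures 1.86 Å to 1.99 Å in eight of ten of the card's reactions, 1.93 Å by the card's estimate and 1.96 Å in the calculation. The saddle point is central, judged by how far the bond changes have come.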